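`F[C:7]F.Br[C:4]1=[CH:5]CCC1`

What does the saddle point look like when a single carbon, C7, has to bond to both ends of a double bond, and only one end carries bromine? Here is the step as drawn: `F[C:7]F.Br[C:4]1=[CH:5]CCC1>>F[C:7]1(F)[C@@:4]2(Br)CCC[C@@H:5]12`. The step drawn here, read from left to right, is an addition of a singlet carbene to an alkene (cyclopropanation). Partner A is `F[C:7]F`, which bears C7, and partner B is `Br[C:4]1=[CH:5]CCC1`, which bears C4 and C5.

Take the drawing first. C7 carries two fluorines and nothing else. C4 carries the bromine and C5 a hydrogen. Partner B holds a five-membered ring. What has to change? Two bonds form, C7-C4 and C7-C5, and C4-C5 drops to a single bond. You can see the result in the product, a three-membered ring fused to the five-membered ring.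

Do the two new bonds look alike at the saddle point? The optimised structure has C7-C4 at 2.57 Å and C7-C5 at 1.97 Å at the transition state. For comparison, the path closes with C7-C4 measuring 1.49 Å at the product end of the path and C7-C5 measuring 1.49 Å. How far has each bond come? You need a yardstick for that: the charges are IAO charges and the bond orders are of Wiberg's kind, in the IAO basis, at B3LYP-D3(BJ)/def2-SVP. Counted that way, you have C7-C4 with a bond order of 0.30 at the transition state and C7-C5 with a bond order of 0.44, beside C4-C5 with a bond order of 1.45. C7-C4 has covered 30% of the way to its product bond order, and C7-C5 has covered 45% of the way to its product bond order. The two forming bonds have made 37% of their change in bond order on average, with a synchronicity of 0.80 at the transition state. Where does that place the step between reactant and product? The saddle point is early, and along the path the bonds change in one stage.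

Which partner gives electrons? Partner B has given up 0.17 e of charge at the transition state, and partner A has taken up 0.17 e of charge at the transition state. What motion carries you across the saddle point? The calculation finds a single imaginary frequency of 350i cm-1, and of the stretching of the two forming bonds in the imaginary mode, C7-C5 makes up 79%.

Now the energy. Here the level is ωB97M-V/def2-TZVP//B3LYP-D3(BJ)/def2-SVP in the gas phase, energies are told in electronic energy and a barrier is measured from the complex of the two partners, save where something else is named. How high is the climb? In the calculation the step faces a 10.6 kcal/mol barrier at ωB97M-V/def2-TZVP//B3LYP-D3(BJ)/def2-SVP in the gas phase, in electronic energy, above the complex of the two partners. What does it cost to bend each partner into shape? The electronic distortion energy of partner B at B3LYP-D3(BJ)/def2-SVP in the gas phase, 6.0 kcal/mol, is larger than that of partner A, 1.2 kcal/mol. Once bent, the partners meet with an electronic interaction energy of -7.8 kcal/mol between the two distorted partners at the transition state at B3LYP-D3(BJ)/def2-SVP in the gas phase. Where does the step end? The calculation places its end at a reaction energy of -44.7 kcal/mol at ωB97M-V/def2-TZVP//B3LYP-D3(BJ)/def2-SVP in the gas phase, in electronic energy, between the minima at the two ends of the path.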